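Start with what sits around the reacting atoms. The alcohol `[CH3:1][OH:4]` has C1 bearing H1 and joined to O4, and O4 bears H4. The ketone `CC(C)(C)[C:7](=[O:3])C(F)(F)F` has C7 joined to O3, with a trifluoromethyl group and a tert-butyl group on C7. Drawn in full, the step is `[CH3:1][OH:4].CC(C)(C)[C:7](C(F)(F)F)=[O:3]>>[CH2:1]=[O:4].CC(C)(C)[C@H:7](C(F)(F)F)[OH:3]`. The step drawn here, read from left to right, is an uncatalysed transfer of two hydrogens from an alcohol to a carbonyl group. H1-C7 and H4-O3 form; H1-C1 and O4-H4 break. C1-O4 rises to a double bond and C7-O3 drops to a single bond. Neither the trifluoromethyl group nor the tert-butyl group takes part in any bond that changes. On the right-hand side C7 carries four different groups: tert-butyl, trifluoromethyl, the former H1 and O3. The six atoms to watch are H1, C1, O4, H4, O3 and C7.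

What would one expect from these drawings alone? The forecaster reasoned that no metal or acid was present to share the cost. It expected the trifluoromethyl group to make C7 strongly electron-poor and eager to take up hydride. The forecaster argued that methanol would be a poor hydride donor because no alkyl groups would support the charge developing at C1. The barrier should therefore stay high even with this ketone. The forecaster expected H4 to move to O3 first because H4 looked loosely held and O3 looked the most basic site. That proton shift should then push H1 from C1 toward C7. The forecaster pictured the hydride transfer as the heavy event at the transition state, and it expected that state to sit roughly midway. The path should run in two stages through one saddle point.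

For everything from here on, the level is B3LYP-D3(BJ)/def2-SVP in the gas phase, the energies are given in electronic energy and a barrier is counted from the complex of the two partners, unless something else is named. By bond order is meant the Wiberg bond order in the IAO basis, by charge the IAO charge.

Where does the transition state lie? The transition state comes at 52% of the stretch of the path in which the bonds change. For H1 and H4, the point at 52% of the stretch of the path in which the bonds change has an electronic energy at B3LYP-D3(BJ)/def2-SVP in the gas phase of 28.3 kcal/mol above the complex of the two partners, with 1.34 Å for H1-C7 (bond order 0.46), 1.21 Å for H4-O3 (0.41), 1.36 Å for H1-C1 (0.46), 1.17 Å for O4-H4 (0.46). The calculation gives a barrier of 33.3 kcal/mol above the complex of the two partners, in electronic energy at ωB97M-V/def2-TZVP//B3LYP-D3(BJ)/def2-SVP in the gas phase. Beside it stands a barrier of 28.3 kcal/mol above the complex of the two partners, in electronic energy at B3LYP-D3(BJ)/def2-SVP in the gas phase. The blind forecast of 33.0 kcal/mol for the barrier in electronic energy above the complex of the two partners at B3LYP-D3(BJ)/def2-SVP in the gas phase came out 4.7 kcal/mol too high. The blind forecast that the transition state would be central holds: the four forming and breaking bonds have made 50% of their change in bond order at the transition state, on average: by that measure (under 40% early, over 60% late) it is central; where it lies on the way, in per cent of the stretch, is another measure.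

Does H4-O3 move ahead of H1-C1? The blind forecast that H4-O3 would change before H1-C1 along the path stays open: the calculation does not settle it. At the transition state, H1-C7, H4-O3, H1-C1 and O4-H4 are about equally far along. And the shape of the whole path? The blind forecast that the path would run in two stages does not hold: along the path the bonds change in one stage.

Beyond the saddle point, for H1-C1 and O4-H4, the point at 96% of the stretch of the path in which the bonds change has an electronic energy at B3LYP-D3(BJ)/def2-SVP in the gas phase of 12.2 kcal/mol above the complex of the two partners, with 1.11 Å for H1-C7 (bond order 0.84), 0.98 Å for H4-O3 (0.76), 1.78 Å for H1-C1 (0.08), 1.68 Å for O4-H4 (0.10). From the point at 96% of that stretch the energy has 12.5 kcal/mol yet to fall to the minimum at the product end of the path. The calculation finds a reaction energy that comes to -0.3 kcal/mol between the minima at the two ends of the path, in electronic energy at B3LYP-D3(BJ)/def2-SVP in the gas phase.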